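I start with what is drawn. The diene is `[CH2:7]=[CH:9][C:3](=[CH2:6])Br`. Bromine sits on C3, an inner carbon. C6 and C7 are its two methylene ends, and C9 carries only hydrogen. The other molecule is `CC(=O)/[CH:5]=[CH:2]/Cl`. Its alkene is C5-C2. The acetyl group sits on C5, chlorine on C2. The product is `CC(=O)[C@H]1CC=C(Br)C[C@@H]1Cl`, a six-membered ring.

Now the bonds. C7-C5 forms. C6-C2 forms. C9-C3 rises to a double bond. C7-C9 drops to a single bond, C3-C6 drops to a single bond, C5-C2 drops to a single bond. At the saddle point the reacting atoms make a ring of six, endo, with the acetyl carbonyl s-cis to the C5-C2 double bond.

How high is the climb? The forecaster reasoned that the acetyl group makes the alkene electron-poor and polarises it toward C2. It reasoned that bromine on C3 gives C6 the larger weight, so that this pairing should be the electronically good one. The forecaster thought that chlorine at C2 would get in the way at a forming bond and would hand back some electron density through its lone pairs. The barrier was expected to lie slightly over that of a plain enone with butadiene.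

And the energy released? The forecaster argued that trading two pi bonds for two sigma bonds should pay well. It reasoned that neighbouring chloro and acetyl groups and the lost conjugation of the carbonyl would trim the gain.

I need a convention before any energy: unless something else is named, an energy here is an electronic energy at ωB97M-V/def2-TZVP on geometries from B3LYP-D3(BJ)/def2-SVP in the gas phase, and a barrier is counted from the separated molecules. The saddle point then stands as a 17.9 kcal/mol barrier in electronic energy above the separated molecules at ωB97M-V/def2-TZVP//B3LYP-D3(BJ)/def2-SVP in the gas phase. On that climb, the blind forecast of 19.0 kcal/mol for the barrier in electronic energy above the separated molecules at ωB97M-V/def2-TZVP//B3LYP-D3(BJ)/def2-SVP in the gas phase lies 1.1 kcal/mol over the calculated value and counts as a hit. The blind forecast of -34.0 kcal/mol for the reaction energy in electronic energy between the separate, relaxed molecules of the two sides at ωB97M-V/def2-TZVP//B3LYP-D3(BJ)/def2-SVP in the gas phase lies 15.2 kcal/mol over the calculated value.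

That was the bare electronic number. I walk through the other kinds. Zero-point energy comes next: going from electronic energy to electronic energy with zero-point energy at B3LYP-D3(BJ)/def2-SVP in the gas phase raises the barrier, counted from the separated molecules, by 1.6 kcal/mol. Then heat content: going from electronic energy to enthalpy at B3LYP-D3(BJ)/def2-SVP in the gas phase moves the barrier, counted from the separated molecules, by 0.9 kcal/mol, which counts as about the same. Then the step to free energy: going from electronic energy to free energy (harmonic, 1 atm) at B3LYP-D3(BJ)/def2-SVP in the gas phase raises the barrier, counted from the separated molecules, by 15.0 kcal/mol. That leaves a 32.9 kcal/mol barrier in free energy (harmonic, 1 atm) above the separated molecules at ωB97M-V/def2-TZVP//B3LYP-D3(BJ)/def2-SVP in the gas phase.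

Soft vibrations need care. In the treatment after Grimme, each vibration's entropy lies between that of a harmonic oscillator and that of a free rotor, closer to the rotor the softer the vibration, while zero-point energy and enthalpy stay harmonic. With it I get a 33.7 kcal/mol barrier in free energy (low modes after Grimme, 1 atm) above the separated molecules at ωB97M-V/def2-TZVP//B3LYP-D3(BJ)/def2-SVP in the gas phase. I change the standard state and arrive at a 31.8 kcal/mol barrier in free energy (low modes after Grimme, 1 M) above the separated molecules at ωB97M-V/def2-TZVP//B3LYP-D3(BJ)/def2-SVP in the gas phase.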